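Notes to self on this step, starting from what is drawn. The two molecules are `CC=O` and `C/C=C\N`, and the product is `CCC(N)C(C)=O`. With labels the whole thing is `C[CH:1]=O.C/[CH:2]=[CH:4]\N>>C[C:1](=O)[CH:4](N)[CH2:2]C`. C1 is the carbonyl carbon of the aldehyde: it carries a methyl group, the doubly bonded oxygen and H1. C4 is the alkene carbon that bears the amino group, and C2 is the other alkene carbon, the one with a methyl group on it.

Now the bonds. C1-C4 forms and H1-C2 forms. C1-H1 breaks. C4-C2 drops to a single bond. The carbonyl group itself is drawn the same on both sides. C1, H1, C2 and C4 are the reacting atoms, and at the transition state they form a ring of four atoms.

What would one expect from the structures alone? The forecaster reasoned that a four-centre swap of this kind should carry a very high barrier. It reasoned that a hydrogen going over to C2 ahead of everything else would be electronically mismatched with the alkene. It thought that a charged species left by making the carbon-carbon bond alone would be poorly stabilised. The forecaster concluded that neither route with an intermediate should be open, so the path should run without a stop on the way. The forecaster argued, mistakenly, that the amino group would polarise C4 toward taking up C1 (in an enamine the nucleophilic carbon is the far one, here C2), and inferred from this that the carbon-carbon contact should develop ahead of the loss of the aldehyde hydrogen. It pictured the hydrogen shift as the costly part, which should finish only as the new carbon-carbon bond matures. With all the changing bonds partly made or partly undone at the top, the saddle point was expected to sit roughly midway.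

Conventions, so I can read these notes again: the level is B3LYP-D3(BJ)/def2-SVP in the gas phase and the energies are given in electronic energy, unless something else is named; a barrier is counted from the complex of the two partners. Also, by bond order is meant the Wiberg bond order in the IAO basis, by charge the IAO charge.

Walking the path from the reactant end, the thing to look at is the distance of C1 from C4 and whether H1 still sits on C1. 22% into the stretch of the path in which the bonds change, the electronic energy at B3LYP-D3(BJ)/def2-SVP in the gas phase stands at 31.6 kcal/mol above the complex of the two partners; H1-C2 is 2.02 Å long (bond order 0.02), C1-C4 is 2.04 Å long (0.25), C1-H1 is 1.12 Å long (0.86).

Next question: where is the top? In the calculation the transition state lies at 58% of the stretch of the path in which the bonds change. On that location, the blind forecast that the transition state would be central holds: judged by how far the bond changes have come, the transition state is central.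

How high is the top? The path's own level gives a barrier of 52.3 kcal/mol in electronic energy above the complex of the two partners at B3LYP-D3(BJ)/def2-SVP in the gas phase. The single point on the same geometry comes out as a barrier of 52.3 kcal/mol in electronic energy above the complex of the two partners at ωB97M-V/def2-TZVP//B3LYP-D3(BJ)/def2-SVP in the gas phase. For the height, the blind forecast of 52.0 kcal/mol for the barrier in electronic energy above the complex of the two partners at B3LYP-D3(BJ)/def2-SVP in the gas phase was 0.3 kcal/mol too low, which counts as a hit.

Then the sequence of the bond changes, going by where each bond is midway through its change. C1-C4 reaches half of its change at 44% of the stretch of the path in which the bonds change. C1-H1 reaches half of its change at 66% of that stretch. The blind forecast that C1-C4 would change before C1-H1 along the path holds: along the path C1-H1 lags behind C1-C4. For the new bond to hydrogen, along the path H1-C2 lags behind C1-C4.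

Does anything interrupt the run between the two ends? Regarding the profile as a whole, the blind forecast that the path would run in one stage holds: along the path the bonds change in one stage.

Finally the product end, where to check is on which carbon H1 now sits and what the new carbon-carbon bond looks like. 98% into the stretch of the path in which the bonds change, the electronic energy at B3LYP-D3(BJ)/def2-SVP in the gas phase stands at 8.5 kcal/mol above the complex of the two partners; H1-C2 is 1.12 Å long (bond order 0.88), C1-C4 is 1.55 Å long (0.91), C1-H1 is 1.82 Å long (0.05).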